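If all I have are the two structures of this step, how close can I get to its barrier and its transition state?

Let us take one worked case and go slowly. Start with what the forecaster could see and what it could not. It could see the structures, the bonds that change, the level and the medium, and it could see no number of the calculation. You have the same view now: `C[N:4]([C:5](c1cccnc1)=[O:1])[Si:9](C)(C)C>>C/[N:4]=[C:5](\c1cccnc1)[O:1][Si:9](C)(C)C`.

Read the left side atom by atom. N4 carries a methyl group, Si9 and C5. Si9 also carries three methyl groups, and C5 carries a pyridine ring and a double bond to O1. On the right side, Si9 sits on O1 and N4 is double-bonded to C5. The drawing therefore asks for two bond changes at silicon: Si9-O1 forms and Si9-N4 breaks. In the same step, N4-C5 rises to a double bond and C5-O1 drops to a single bond.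

As drawn, from left to right, this step is a 1,3-shift of a silyl group from nitrogen to oxygen.

From there the forecaster worked toward a barrier. The forecaster pictured Si9 bound to both N4 and O1 in a transiently pentacoordinate arrangement. The forecaster reasoned that silicon tolerated such an arrangement well, and, mistakenly, that the nitrogen lone pair had to disengage in part from the carbonyl, when in fact that lone pair donates more strongly as N4-C5 becomes a double bond. The forecaster judged that the methyl group on nitrogen would raise the cost of this supposed reorganization somewhat. The forecaster thought the pyridine ring would make O1 a somewhat poorer nucleophile toward silicon, and that the ring would also stabilize the developing product by conjugation. The forecaster concluded that these effects would largely offset each other, and it reasoned its way from that balance to a figure for the barrier.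

Then it turned to the geometry. It expected silicon to sit roughly midway between the two heteroatoms, so the transition state would be central. The forecaster reasoned that the reactant's silicon-nitrogen bond was longer and weaker than the product's silicon-oxygen bond. It expected the breaking bond to be clearly stretched, and it expected the forming bond to stay somewhat longer than a normal silicon-oxygen single bond.

Now we can open the calculation. What follows is electronic energy at ωB97M-V/def2-TZVP on geometries from B3LYP-D3(BJ)/def2-SVP in the gas phase wherever nothing else is named, with each barrier counted from the reactant at its lowest located minimum.

Take the height of the climb, across several methods. Keeping the structures of the saddle point and of the minima on both sides as B3LYP-D3(BJ)/def2-SVP gave them, the barrier in electronic energy above the reactant at its lowest located minimum in the gas phase is 16.8 kcal/mol at B3LYP-D3(BJ)/def2-SVP, 16.6 kcal/mol at B3LYP-D3(BJ)/def2-TZVP, 16.2 kcal/mol at M06-2X/def2-TZVP, 18.3 kcal/mol at ωB97X-D/6-311+G(d,p) and 15.0 kcal/mol at ωB97M-V/def2-TZVP. The blind forecast of 23.0 kcal/mol for the barrier in electronic energy above the reactant at its lowest located minimum at ωB97M-V/def2-TZVP//B3LYP-D3(BJ)/def2-SVP in the gas phase lies 8.0 kcal/mol over the calculated value.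

The step as a whole comes with a reaction energy of 1.8 kcal/mol in electronic energy between the separate, relaxed molecules of the two sides at ωB97M-V/def2-TZVP//B3LYP-D3(BJ)/def2-SVP in the gas phase. Next, consider a continuum around the molecule. Going from the gas phase to a conductor-like polarizable continuum model of acetonitrile at B3LYP-D3(BJ)/def2-SVP, in electronic energy, raises the barrier, counted from the reactant at its lowest located minimum, by 1.3 kcal/mol. Going from the gas phase to the SMD (solvation model based on density) continuum model of toluene at B3LYP-D3(BJ)/def2-SVP, in electronic energy, moves the barrier, counted from the reactant at its lowest located minimum, by 0.3 kcal/mol, which counts as about the same.

Go back to the atoms, beginning with the bond that breaks. The path opens with an Si9-N4 distance of 1.82 Å at the reactant end of the path. The saddle point then has an Si9-N4 distance of 2.05 Å at the transition state. The forecast of 2.08 Å for Si9-N4 is 0.03 Å longer than the calculated value and counts as a hit.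

Turn to the bond that forms. The optimised saddle point has an Si9-O1 distance of 1.99 Å. The forecast of 1.92 Å for Si9-O1 is 0.07 Å shorter than the calculated value and counts as a hit. The path closes with an Si9-O1 distance of 1.73 Å at the product end of the path.

Two further quantities describe the electrons. Charges are IAO charges and bond orders are Wiberg bond orders in the IAO basis, at B3LYP-D3(BJ)/def2-SVP. The saddle point carries Si9-O1 with a bond order of 0.41 at the transition state and Si9-N4 with a bond order of 0.45. The two bonds of the central unit show N4-C5 with a bond order of 1.51 and C5-O1 with a bond order of 1.29.

For the charges, compare each atom with itself. The nitrogen runs from N4 with a charge of -0.43 e at the reactant end of the path to N4 with a charge of -0.35 e at the transition state. The oxygen runs from O1 with a charge of -0.50 e at the reactant end of the path to O1 with a charge of -0.54 e at the transition state. The silicon runs from Si9 with a charge of 1.20 e at the reactant end of the path to Si9 with a charge of 1.21 e at the transition state.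

That leaves the look of the transition state. Along the path the bonds change in one stage. Si9-O1 stands at 56% of its change in bond order at the transition state, and Si9-N4 stands at 42% of its change in bond order. On average the two forming and breaking bonds stand at 49% of their change in bond order. The structure has a synchronicity of 0.85 at the transition state. The blind forecast that the transition state would be central holds: the transition state is central.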